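Which bonds change when this molecule becomes the two on the other side of the arrow?

Start with the groups at the reacting atoms, and read them straight off the drawing: `CCO[C@@H:1](C)[C:8](=O)[N:4]=[N+:6]=[N-:7]>>CCO[C@@H:1](C)[N:4]=[C:8]=O.[N:6]#[N:7]`.

As drawn, from left to right, this step is a Curtius rearrangement.

On the left stands one molecule, an acyl azide. Its C1 carries an ethoxy group, a methyl group and a hydrogen, and its fourth bond runs to C8. C8 is a carbonyl carbon, bonded to C1, to its oxygen and to N4. N4 opens the azide chain: it has a single bond to C8 and a double bond to N6, and N6 has a double bond to N7, with a formal positive charge on N6 and a formal negative charge on N7.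

On the right stand two molecules. One is an isocyanate, in which N4 is bonded to both C1 and C8, and C8 has two neighbours, N4 and its oxygen, each joined by a double bond. The other is dinitrogen, made of N6 and N7, with no formal charge on either atom.

C1-N4 is the one new bond on the product side. C1-C8 is gone, and N4-N6 is gone. C1 passes from C8 to N4. C8-N4 rises to a double bond. N6-N7, drawn double on the left, is drawn triple on the right.

The geometries come from B3LYP-D3(BJ)/def2-SVP and stay the same at both levels; each reaction energy is taken between the separate, relaxed molecules of the two sides; electronic energies in the gas phase are used throughout. From B3LYP-D3(BJ)/def2-SVP to B3LYP-D3(BJ)/def2-TZVP this step's reaction energy goes from -49.6 kcal/mol to -54.4 kcal/mol, a shift of -4.8 kcal/mol. For this class (224 counted steps), the same change of level shifts the reaction energy by -4.8 kcal/mol in the median, by -5.4 kcal/mol to -4.5 kcal/mol in eight of ten; among those counted, this step lies inside that span. As to a further step of the class, the reaction energy at B3LYP-D3(BJ)/def2-TZVP is estimated as the one at B3LYP-D3(BJ)/def2-SVP less 4.8 kcal/mol, usually to within 0.6 kcal/mol, as far as that span reaches from the median; it is the shift's spread that the margin measures: how near either level comes to the true value is another matter. Worked on this step, -49.6 kcal/mol less 4.8 kcal/mol makes -54.4 kcal/mol: the value at B3LYP-D3(BJ)/def2-TZVP, to the tenth.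

How often such an estimate holds was counted on some computed cases of the class; for further cases it may hold less often.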